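Two bonds change in `c1[n:2]c2nc(OC)ccc2cc1C(N[C@H]1CC[C@H](C(C)(O)C)CC1)=O.[CH3:3][Cl:7]>>[CH3:3][n+:2]1c2nc(ccc2cc(C(N[C@H]2CC[C@H](C(C)(C)O)CC2)=O)c1)OC.[Cl-:7]`: N2-C3 forms and C3-Cl7 breaks. What happens here is a substitution of halide by a pyridine-type ring nitrogen. In the reactants N2 is a neutral ring nitrogen of the fused two-ring system, and C3 is the methyl carbon bonded to Cl7. In the product N2 carries that methyl group and a positive charge, and Cl7 stands alone as chloride. The methoxy group and the amide side chain are drawn the same on both sides.

Before I quote a barrier to a colleague, I want to know what I am quoting. How high is the saddle point between these two sides? Does the answer move with the kind of energy, and does it move with the place where the count begins?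

Both geometries and energies stem from a neural network potential named OrbMol v2. In what comes next, counting starts at the isolated molecules, in gas-phase electronic energy, except where stated. For the substrate and the chloromethane the bare climb comes out as a barrier of 29.4 kcal/mol in electronic energy above the separate molecules. The barrier is that of one initial conformer.

Now to free energy, which needs one word on soft vibrations. The treatment of low modes after Grimme gives each vibration an entropy between that of a harmonic oscillator and that of a free rotor, the softer the vibration the closer to the rotor, while zero-point energy and enthalpy stay harmonic. The barrier measured from the separate molecules climbs by 12.1 kcal/mol once free energy (low modes after Grimme, 1 atm and 298 K) takes the place of electronic energy. The substrate and the chloromethane then face a barrier of 41.5 kcal/mol in free energy above the separate molecules.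

Then there is the zero. Two partners can be counted apart or as the pair they form, so which zero does a quoted barrier use? The same saddle point also carries a barrier of 34.6 kcal/mol in electronic energy above the partners' complex. The electronic barrier is 5.2 kcal/mol higher from the complex of the two partners than from the separate molecules. The free-energy counterpart is a barrier of 36.2 kcal/mol in free energy above the partners' complex. The potential mimics ωB97M-V with def2-TZVPD.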